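Notes to self on this step, starting with what sits where. In `CC(=O)[CH:2]=[N+:9]=[N-:7]`, C2 carries an acetyl group and one hydrogen and is doubly bonded to N9, and N7 is the terminal atom of the chain, with the formal plus on N9 and the formal minus on N7. In `CCOC(=O)[C:3]#[CH:6]`, C3 carries the ethyl ester group and is triply bonded to C6, which carries one hydrogen. The acetyl group and the ester group therefore each sit directly on a reacting carbon.

The drawn product is `CCOC(=O)[C:3]1=[CH:6][N:7]=[N:9][C@@H:2]1C(C)=O`. Its ring has five atoms. Going round it, the order is C2, C3, C6, N7, N9. The acetyl group stays on C2 and the ester group stays on C3, which puts them on neighbouring ring atoms. C6 keeps its hydrogen, C2 keeps its hydrogen, and the formal charges on the two nitrogens are gone.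

As drawn, from left to right, this step is a 1,3-dipolar cycloaddition of a diazo compound to an alkyne.

Two bonds form, C2-C3 and N7-C6. Each carbon of the triple bond picks up one partner: C3 pairs with C2, the carbon bearing the acetyl group, and C6 pairs with N7, the terminal nitrogen. C2-N9 drops to a single bond. C3-C6 is drawn triple on the left and double on the right.

For these notes, unless something else is named, an energy here is an electronic energy at B3LYP-D3(BJ)/def2-SVP in the gas phase and a barrier is counted from the complex of the two partners. Likewise, charges are IAO charges and bond orders are Wiberg bond orders in the IAO basis.

Watch the two forming bonds, C2-C3 and N7-C6: once 26% of the stretch of the path in which the bonds change lies behind, the electronic energy at B3LYP-D3(BJ)/def2-SVP in the gas phase has come to 18.0 kcal/mol above the complex of the two partners; C2-C3 measures 2.37 Å (bond order 0.19), N7-C6 measures 2.23 Å (0.23).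

Where does the transition state lie? The transition state lies at 35% of the stretch of the path in which the bonds change.

How high is that saddle point? The calculation gives a 19.1 kcal/mol barrier above the complex of the two partners, in electronic energy at B3LYP-D3(BJ)/def2-SVP in the gas phase. Beside it stands a 20.5 kcal/mol barrier above the complex of the two partners, in electronic energy at ωB97M-V/def2-TZVP//B3LYP-D3(BJ)/def2-SVP in the gas phase.

Is the transition state early or late? Early or late is judged here by the bond orders: on average the two forming bonds have come 29% of their way at the transition state (early under 40%, late over 60%), which makes it early; the place on the way, in per cent of the stretch, is a second measure.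

The path has a single stage.

Now C2-C3 and N7-C6 again, on the far side of the saddle point: once 95% of the stretch of the path in which the bonds change lies behind, the electronic energy at B3LYP-D3(BJ)/def2-SVP in the gas phase has come to 30.5 kcal/mol below the complex of the two partners; C2-C3 measures 1.57 Å (bond order 0.95), N7-C6 measures 1.53 Å (1.03).

Note that the point at 95% of that stretch is not the path's end: its energy stands 10.9 kcal/mol above the minimum at the product end of the path. The calculation finds a reaction energy that comes to -41.4 kcal/mol between the minima at the two ends of the path, in electronic energy at B3LYP-D3(BJ)/def2-SVP in the gas phase.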